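`C[C@@H:8]1[CH:3]=[C:4](C(=O)C(F)(F)F)[CH2:6][N:1]=[N:7]1`

Two bonds have to break: C8-N7 and C6-N1. Nothing new forms between atoms that were apart. C8-C3 rises to a double bond, C4-C6 rises to a double bond, and C3-C4 drops to a single bond. N1-N7 ends as the triple bond of the nitrogen molecule that leaves.

Now the one change. It is the group on C4. One member carries trifluoroacetyl there, `C[C@@H:8]1[CH:3]=[C:4](C(=O)C(F)(F)F)[CH2:6][N:1]=[N:7]1`. The other carries 3,5-difluorophenyl, `C[C@H:8]1[CH:3]=[C:4](c2cc(F)cc(F)c2)[CH2:6][N:1]=[N:7]1`. Where does C4 sit? Neither breaking bond touches it. C6 is its direct neighbour, and C6 holds N1. C3 is its other ring neighbour, and C8 lies beyond C3, holding N7.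

Three questions, then. What does the swap do to the barrier? What does it do to C6-N1, the breaking bond nearest the group? What does it do to C8-N7?

I start with the energy. One convention comes ahead of any number: unless something else is named, an energy here is an electronic energy at ωB97M-V/def2-TZVP on geometries from B3LYP-D3(BJ)/def2-SVP in the gas phase, and a barrier is counted from the reactant at its lowest located minimum. In the calculation, from the trifluoroacetyl member to the 3,5-difluorophenyl member the barrier in electronic energy above the reactant at its lowest located minimum at ωB97M-V/def2-TZVP//B3LYP-D3(BJ)/def2-SVP in the gas phase goes up by 1.3 kcal/mol, from 16.2 kcal/mol to 17.5 kcal/mol.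

Next, the transition state of each member. C6 stands next to the group, and I take C6-N1 now. The optimised structures answer: C6-N1 at the transition state of the 3,5-difluorophenyl member, 1.82 Å, is longer than that bond at the transition state of the trifluoroacetyl member, 1.72 Å. Then C8-N7, on the other side of C3. There, C8-N7 at the transition state of the 3,5-difluorophenyl member, 1.90 Å, is shorter than that bond at the transition state of the trifluoroacetyl member, 1.97 Å.

I read each member on its own as well. C8-N7 at the transition state of the trifluoroacetyl member, 1.97 Å, is longer than C6-N1, 1.72 Å. C6-N1 at the transition state of the 3,5-difluorophenyl member, 1.82 Å, is shorter than C8-N7, 1.90 Å.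

Lengths are one measure. How far have the two bonds changed? Bond orders come in here: bond orders are Wiberg bond orders in the IAO basis, at B3LYP-D3(BJ)/def2-SVP. The mean share of their change in bond order that the two breaking bonds have made at the transition state of the trifluoroacetyl member, 40%, and that at the transition state of the 3,5-difluorophenyl member, 42%, are about the same. How evenly do the two bonds go? As computed, the synchronicity at the transition state of the trifluoroacetyl member, 0.79, is smaller than that at the transition state of the 3,5-difluorophenyl member, 0.94. Where on the path does the saddle point stand? The transition state is central in both members.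

Where does the step end? The reaction energy in electronic energy between the separate, relaxed molecules of the two sides at ωB97M-V/def2-TZVP//B3LYP-D3(BJ)/def2-SVP in the gas phase for the trifluoroacetyl member, -33.1 kcal/mol, and that for the 3,5-difluorophenyl member, -33.4 kcal/mol, are about the same.

I also check the method behind the geometries. The barrier in electronic energy above the reactant at its lowest located minimum at B3LYP-D3(BJ)/def2-SVP in the gas phase for the trifluoroacetyl member, 12.0 kcal/mol, is lower than that for the 3,5-difluorophenyl member, 13.7 kcal/mol.

Does the C6-N1 distance at the transition state go along with the barrier in this pair?

In this pair the lower barrier in electronic energy above the reactant at its lowest located minimum at ωB97M-V/def2-TZVP//B3LYP-D3(BJ)/def2-SVP in the gas phase goes with the shorter C6-N1 distance at the transition state.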